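`Cl[C:5]([CH:1]=[CH2:7])=[CH2:6].O=C1C=C(Br)C(=O)[CH:8]=[CH:3]1`

The question is how the barrier of this cycloaddition, and the quantities that go with it, vary when the group on C5 of the diene is changed across four members.

The ring in which the bonds change has six atoms at the transition state, and the chloro member shows its atoms as drawn: `Cl[C:5]([CH:1]=[CH2:7])=[CH2:6].O=C1C=C(Br)C(=O)[CH:8]=[CH:3]1>>O=C1C=C(Br)C(=O)[C@H:8]2[CH2:7][CH:1]=[C:5](Cl)[CH2:6][C@@H:3]12`. Going round that ring, the atoms are C6, C5, C1, C7, C8 and C3. Two bonds form, C7-C8 and C6-C3, and these two new bonds close the ring. C1-C5 rises to a double bond. C7-C1 drops to a single bond, C5-C6 drops to a single bond, and C8-C3 drops to a single bond. All four members share this set of changes.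

The dienophile `O=C1[CH:3]=[CH:8]C(=O)C(Br)=C1` is the same partner throughout, a ring of six carbons with two carbonyl groups and one bromine. Its atoms C8 and C3 are neighbours in that ring and each carries a hydrogen; the bromine stands on a ring carbon outside the reacting atoms.

What differs sits on the diene: `[CH2:7]=[CH:1][C:5](=[CH2:6])Cl` for the chloro member, `[CH2:7]=[CH:1][C:5](=[CH2:6])C` for the methyl member, `[CH2:7]=[CH:1][C:5](=[CH2:6])C(F)(F)F` for the trifluoromethyl member and `[CH2:7]=[CH:1][C:5](=[CH2:6])F` for the fluoro member. The group is attached to C5, an inner carbon of the diene and itself one of the six reacting atoms. C5 is joined directly to C6, one of the two diene carbons that take up a new bond; C7, the other one, is reached from C5 through C1. As drawn, the members fall into two pairs. In the chloro and fluoro members a halogen atom is bonded directly to C5. In the methyl and trifluoromethyl members a carbon atom is bonded to C5, and that carbon bears three hydrogens or three fluorines. In each product the group stays on C5, as in `O=C1C(Br)=CC(=O)[C@@H:3]2[CH2:6][C:5](Cl)=[CH:1][CH2:7][C@H:8]12`, where C5 now stands at the ring double bond to C1.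

How high is the barrier for each member? Unless something else is named, an energy here is an electronic energy at ωB97M-V/def2-TZVP on geometries from B3LYP-D3(BJ)/def2-SVP in the gas phase, and a barrier is counted from the separated molecules. Each member's transition state is the exo one; the endo paths are not compared here. In the calculation, in rising order of the barrier in electronic energy above the separated molecules at ωB97M-V/def2-TZVP//B3LYP-D3(BJ)/def2-SVP in the gas phase: the trifluoromethyl member, 14.9 kcal/mol, and the methyl member, 15.8 kcal/mol, and the chloro member, 15.9 kcal/mol, about the same; the fluoro member, 17.0 kcal/mol. The spread comes to a range of 2.1 kcal/mol between the lowest and the highest value of the barrier in electronic energy above the separated molecules at ωB97M-V/def2-TZVP//B3LYP-D3(BJ)/def2-SVP in the gas phase in the series. The calculation also returns a range of 2.6 kcal/mol between the lowest and the highest value of the barrier in electronic energy above the separated molecules at B3LYP-D3(BJ)/def2-SVP in the gas phase in the series.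

Which other quantity changes from member to member along with the barrier? The reaction energy is the one to take up next. From the calculation, in rising order of the reaction energy in electronic energy between the separate, relaxed molecules of the two sides at ωB97M-V/def2-TZVP//B3LYP-D3(BJ)/def2-SVP in the gas phase: the trifluoromethyl member, -47.7 kcal/mol; the methyl member, -46.0 kcal/mol, and the chloro member, -45.9 kcal/mol, and the fluoro member, -45.1 kcal/mol, about the same.

How far have the two new bonds come at the saddle point? The bond orders are of Wiberg's kind, in the IAO basis, at B3LYP-D3(BJ)/def2-SVP. Over the series, the transition state is early in all four members. Take the chloro member: C7-C8 has covered 32% of the way to its product bond order at the transition state of the chloro member, and C6-C3 has covered 37% of the way to its product bond order. Its mean comes next: on average the two forming bonds stand at 34% of their change in bond order. Turning to the methyl member, on average the two forming bonds stand at 33% of their change in bond order at the transition state of the methyl member, and at the transition state of the methyl member, C6-C3 and C7-C8 are about equally far along. The trifluoromethyl member answers the same way in form: on average the two forming bonds stand at 34% of their change in bond order at the transition state of the trifluoromethyl member, and C6-C3 and C7-C8 are about equally far along at the transition state of the trifluoromethyl member. For the fluoro member, C7-C8 has covered 33% of the way to its product bond order at the transition state of the fluoro member, and C6-C3 has covered 37% of the way to its product bond order. Its mean completes the set: on average the two forming bonds stand at 35% of their change in bond order.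

How evenly do the two bonds change in each member? The computed structures give a synchronicity of 0.92 at the transition state of the chloro member and a synchronicity of 0.94 at the transition state of the methyl member. The other pair of members comes with a synchronicity of 0.96 at the transition state of the trifluoromethyl member and a synchronicity of 0.93 at the transition state of the fluoro member.

What remains is a length in the reacting ring. The optimised structures have a C7-C8 distance of 2.31 Å at the transition state of the chloro member and a C7-C8 distance of 2.31 Å at the transition state of the methyl member. For the two remaining members they have a C7-C8 distance of 2.30 Å at the transition state of the trifluoromethyl member and a C7-C8 distance of 2.30 Å at the transition state of the fluoro member.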